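Which bonds have to be made and which broken in `Cl[C:2]#[N+:7][N-:1]c1ccccc1.NC(=O)[CH:6]=[CH2:4]>>NC(=O)[C@@H:6]1[N:1](c2ccccc2)[N:7]=[C:2](Cl)[CH2:4]1`?

As drawn, from left to right, this step is a 1,3-dipolar cycloaddition of a nitrile imine to an alkene.

Two bonds form: C2-C4 and N1-C6. No bond breaks outright, and no atom leaves either molecule. C4-C6, the double bond of the alkene, drops to a single bond.

What does the first molecule bring to these changes? The nitrile imine `Cl[C:2]#[N+:7][N-:1]c1ccccc1` has a chain of three reacting atoms, running from C2 through N7 to N1. C2 bears a chlorine atom and is triply bonded to N7. N7 carries a formal positive charge and has no substituent. N1 carries a formal negative charge and bears a phenyl ring.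

What does the second molecule bring? The alkene `[CH2:4]=[CH:6]C(N)=O` offers two doubly bonded carbons. C6 bears one hydrogen and a primary amide group. C4 is the unsubstituted methylene end.

Which end of the chain meets which end of the alkene? As drawn, the chlorine-bearing carbon C2 is joined to the methylene end C4, and the phenyl-bearing nitrogen N1 is joined to the amide-bearing carbon C6. The amide group and the phenyl ring hold no bond that changes.

What is new in the product `NC(=O)[C@H:6]1[CH2:4][C:2](Cl)=[N:7][N:1]1c1ccccc1`? A five-membered ring now closes through N1, N7, C2, C4 and C6. C2 keeps its chlorine atom and is doubly bonded to N7. N1 and N7 bear no formal charge. C6 is a stereocentre, drawn with one configuration, and bears the amide group and one hydrogen.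

Geometries from B3LYP-D3(BJ)/def2-SVP; on them electronic energies in the gas phase, barriers from the complex of the two partners. The two molecules first bind to a complex that lies 5.2 kcal/mol below them at M06-2X/def2-TZVP; from the separated molecules the saddle point stands at 1.6 kcal/mol: the barriers here count from the complex, where the climb starts.

This step's barrier is 6.8 kcal/mol at M06-2X/def2-TZVP and 5.8 kcal/mol at ωB97M-V/def2-TZVP: it moves by -1.0 kcal/mol. Among the 285 steps of its class computed alike the median move is -1.0 kcal/mol; between -1.4 kcal/mol and -0.5 kcal/mol lie eight of ten: this step lies inside that span. For a next step of this class computed alike: add the class's median to the barrier at M06-2X/def2-TZVP and allow for 0.5 kcal/mol: in eight of ten or more of these steps the sum lay that near the barrier at ωB97M-V/def2-TZVP. For this step the sum is 5.8 kcal/mol and the barrier at ωB97M-V/def2-TZVP 5.8 kcal/mol: 0.0 kcal/mol apart, within the allowance; with nothing added the two barriers lie 1.0 kcal/mol apart; this step is itself among the 285 steps counted.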